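`C[C:1]1=[C:4](c2cccc(F)c2)[C@@H:2]2CC[C@H:7]1[C:9]2=[O:8]>>C[C:1]1=[CH:7]CC[CH:2]=[C:4]1c1cccc(F)c1.[C-:9]#[O+:8]`

`C[C:1]1=[C:4](C(F)(F)F)[C@H:2]2CC[C@@H:7]1[C:9]2=[O:8]>>C[C:1]1=[CH:7]CC[CH:2]=[C:4]1C(F)(F)F.[C-:9]#[O+:8]`

One class holds both reactions shown: taken from left to right as drawn, either one is a cheletropic loss of carbon monoxide from a cyclic ketone to a diene.

Notes to self on this pair. Same in both: the left-hand side is one bicyclic ketone, a six-membered carbon ring spanned by a one-carbon carbonyl bridge, and the right-hand side is two molecules, a six-membered ring diene and carbon monoxide. C9 is the carbonyl carbon and O8 its oxygen. C2 and C7 are the two bridgeheads, each bonded to C9 on the left.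

Gone on the right, in both the 3-fluorophenyl member and the trifluoromethyl member: C2-C9 and C7-C9, the two bonds that break. C9 and O8 stand as a separate molecule on the right, and C9-O8, double on the left, is triple there. In the ring, C4-C1 drops to a single bond, while C2-C4 and C1-C7 each rise to a double bond.

The one changed group sits on C4. The 3-fluorophenyl member has a fluorinated benzene ring there, attached through a ring carbon; the trifluoromethyl member has a carbon bearing three fluorine atoms. On the left-hand side, the group stands on an atom of the C4-C1 double bond, next to C2, one of the carbons bonded to C9. On the right-hand side, it stands on an atom of the C2-C4 double bond, with C4-C1 single. In both members the group is directly on an atom whose bonds change.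

Either member's reaction energy is a difference between the separate, relaxed molecules of the two sides: right-hand side less left-hand side; which member has the lower, that is the more negative, reaction energy is said only for differences above 1.0 kcal/mol; the four numbers rest on the structures optimised at B3LYP-D3(BJ)/def2-SVP, on which the harmonic frequencies are computed at the same level; only the kind of energy changes; level and medium stay B3LYP-D3(BJ)/def2-SVP and the gas phase; zero-point correction means adding, for each molecule, the energy that its harmonic vibrations keep at absolute zero.

Taken in electronic energy, the reaction energy is 14.1 kcal/mol in the 3-fluorophenyl member's case and 11.4 kcal/mol in the trifluoromethyl member's, so that the trifluoromethyl member lies 2.7 kcal/mol lower.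

In the zero-point-corrected energy, 10.0 kcal/mol is computed as the reaction energy of the 3-fluorophenyl member, 7.6 kcal/mol as that of the trifluoromethyl member; the two differ by 2.4 kcal/mol, with the trifluoromethyl member the lower.

The trifluoromethyl member's reaction energy less the 3-fluorophenyl member's equals the energy of an exchange on paper, in which the trifluoromethyl member's reaction runs forwards and the 3-fluorophenyl member's backwards.

As the kind of energy changes, the 3-fluorophenyl member's reaction energy shifts by -4.1 kcal/mol, the trifluoromethyl member's by -3.8 kcal/mol: the difference goes from -2.7 kcal/mol to -2.4 kcal/mol, a change of 0.3 kcal/mol.

For this class the count runs over 320 pairs, which draw on 264 reactions: a reaction energy shifts by 4.1 kcal/mol in the median, a difference by 0.1 kcal/mol (sizes only); eight in ten differences change by 0.3 kcal/mol at most; of 192 pairs with a lower member in electronic energy, that member is still the lower in the zero-point-corrected energy in 178, the other one in none, and the call is too close in 14; this pair was itself counted.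

On a further pair from this class, take the difference in the zero-point-corrected energy to be its value in electronic energy: within 0.3 kcal/mol of that value eight times out of ten; in 178 of the 192 ranked pairs the lower member stays the same; one reaction energy alone shifts by 4.1 kcal/mol in the median, at least double the 0.1 kcal/mol of a difference; agreement between the two settings is counted; the accuracy of the harmonic treatment is a separate matter.

The rule, applied to this pair, misses by 0.3 kcal/mol, within the 0.3 kcal/mol allowed; the ranking is the same both times: the trifluoromethyl member lies lower in electronic energy and in the zero-point-corrected energy.

How often such an estimate holds was counted on some computed cases of the class; for further cases it may hold less often.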